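Two bonds have to break in `COC(=O)c1ccc([C@H:2]2[CH:5]=[CH:8][CH2:9][O:3][S@@:1]2=O)cc1>>COC(=O)c1ccc(/[CH:2]=[CH:5]\[CH:8]=[CH2:9])cc1.O=[S:1]=[O:3]`: C2-S1 and C9-O3. No new connection between atoms has to be made. I read the reactant ring: C2, C5, C8, C9, O3 and S1, six atoms in all. C2 carries the benzene ring, with the ester group at its para position, and C2 is also bonded to S1. S1 carries a second oxygen outside the ring as well as O3. C5 and C8 share the one double bond of the ring. I cut C2-S1 and C9-O3. Then C2, C5, C8 and C9 leave as a chain of four carbons, and sulfur dioxide is the other fragment. C2-C5 rises to a double bond. C8-C9 rises to a double bond. C5-C8 drops to a single bond. O3-S1 rises to a double bond.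

As drawn, from left to right, this step is a retro-hetero-Diels-Alder loss of sulfur dioxide from a sultine to a diene. At the saddle point the reacting atoms form a ring of six atoms, and the shape is endo. The saddle point and the minima on both sides were optimised at B3LYP-D3(BJ)/def2-SVP. Every other level here is a single point on those structures.

I have three questions now. How high is the barrier at the geometry's own level? What is the reaction energy there? What does each other level give, and by how much does its barrier shift?

Now the energies: what follows is electronic energy at B3LYP-D3(BJ)/def2-SVP in the gas phase wherever nothing else is named, with each barrier counted from the reactant at its lowest located minimum. I start at the geometry's own level. The calculation arrives at a barrier in electronic energy above the reactant at its lowest located minimum at B3LYP-D3(BJ)/def2-SVP in the gas phase that comes to 22.4 kcal/mol. For the reaction itself it has a 14.1 kcal/mol reaction energy in electronic energy between the separate, relaxed molecules of the two sides at B3LYP-D3(BJ)/def2-SVP in the gas phase.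

I turn to ωB97X-D/def2-SVP. This single point gives a barrier in electronic energy above the reactant at its lowest located minimum at ωB97X-D/def2-SVP//B3LYP-D3(BJ)/def2-SVP in the gas phase that comes to 31.0 kcal/mol. The reaction comes out as a 16.1 kcal/mol reaction energy in electronic energy between the separate, relaxed molecules of the two sides at ωB97X-D/def2-SVP//B3LYP-D3(BJ)/def2-SVP in the gas phase. I commit the shift to the page: going from B3LYP-D3(BJ)/def2-SVP to ωB97X-D/def2-SVP//B3LYP-D3(BJ)/def2-SVP, in electronic energy in the gas phase, raises the barrier, counted from the reactant at its lowest located minimum, by 8.6 kcal/mol.

Then I change the basis set and take ωB97X-D/6-311+G(d,p). Here the step has a barrier in electronic energy above the reactant at its lowest located minimum at ωB97X-D/6-311+G(d,p)//B3LYP-D3(BJ)/def2-SVP in the gas phase that comes to 28.8 kcal/mol. The reaction stands at an 11.9 kcal/mol reaction energy in electronic energy between the separate, relaxed molecules of the two sides at ωB97X-D/6-311+G(d,p)//B3LYP-D3(BJ)/def2-SVP in the gas phase. One shift remains: going from B3LYP-D3(BJ)/def2-SVP to ωB97X-D/6-311+G(d,p)//B3LYP-D3(BJ)/def2-SVP, in electronic energy in the gas phase, raises the barrier, counted from the reactant at its lowest located minimum, by 6.4 kcal/mol.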